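Student: Can I say anything about how high this barrier is before I have a calculation for the molecule itself?

Tutor: What can be said about this barrier before anything is computed for this molecule? Begin with the drawings. The reactant is `[H]/N=C(/[C:7](N)=[O:3])[CH:6]([C:1]#N)[NH2:9]` and the product is `[H]/N=C([C:7](N)([OH:3])[C:1]#N)\[CH:6]=[N:9]\[H]`. In the reactant, C6 carries the cyano carbon C1 and the amino nitrogen N9, and N9 holds H9. A little further along the chain sits C7, double-bonded to O3 and bearing an amino group of its own. In the product the cyano group stands on C7, the former H9 stands on O3, and C6 is double-bonded to N9. Read as bond changes: C7-C1 forms and O3-H9 forms, while C6-C1 breaks and N9-H9 breaks. Along with that, C6-N9 rises to a double bond and C7-O3 drops to a single bond. The reacting atoms form a ring of six at the transition state.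

With the bond changes in hand, you can look for relatives. By what are they counted as relatives, and how many of them are there?

What makes these reactions one class: C7-C1 and O3-H9 form, C6-C1 and N9-H9 break, and C6-N9 and C7-O3 change their bond order; one reactant molecule; the RGD1 data set, computed anew at B3LYP-D3(BJ)/def2-SVP. Nothing else is shared by rule. The numbers of the class are counted over 47 of the reactions of this class from the RGD1 data set that we have computed anew, each with a path of our own that joins its two ends.

Take the geometry before the energies. How long is the new carbon-carbon bond at the saddle points of the relatives? Their transition states show a median C7-C1 length of 1.97 Å at the transition states of the class, framed by a 10th-percentile C7-C1 length of 1.75 Å and a 90th-percentile C7-C1 length of 2.19 Å. For the bond from nitrogen to hydrogen there is a 10th-percentile N9-H9 length of 1.05 Å.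

Now carry this over to our molecule, bond by bond. For the migrating cyano group, the class card's estimate of 1.97 Å for C7-C1 at the transition state, made without this reaction, came out 0.65 Å too short, and the class card's estimate of 2.38 Å for C6-C1 at the transition state, made without this reaction, came out 0.16 Å too short. For the hydrogen on its way to oxygen, the class card's estimate of 1.57 Å for O3-H9 at the transition state, made without this reaction, came out 0.50 Å too long, and the class card's estimate of 1.08 Å for N9-H9 at the transition state, made without this reaction, came out 0.41 Å too short. The optimised saddle point of this reaction itself has C7-C1 at 2.62 Å and O3-H9 at 1.07 Å and C6-C1 at 2.54 Å and N9-H9 at 1.49 Å at the transition state.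

How far has each bond come at that point? A convention is needed for such a statement: bond orders are Wiberg bond orders in the IAO basis, at B3LYP-D3(BJ)/def2-SVP. On that scale, at the transition state, C7-C1 is less advanced than C6-C1, and at the transition state, C7-C1 is less advanced than O3-H9. For the two bonds to H9, at the transition state, N9-H9 and O3-H9 are about equally far along. As for the place of the saddle point on the path, the transition state is late.

Only now the energies, and again a convention comes before them: energies are given in electronic energy at ωB97M-V/def2-TZVP//B3LYP-D3(BJ)/def2-SVP in the gas phase, unless something else is named, and a barrier is counted from the minimum at the reactant end of the path. The anchor you asked about is a median barrier of the class of 69.4 kcal/mol in electronic energy above the minimum at the reactant end of the path.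

How far can such a number be trusted when it is handed to a single molecule? The test is to leave each member left out in turn and let the others speak for it, which yields a mean absolute error of 12.1 kcal/mol for the card's own estimate of the barrier in electronic energy (the median of the other members), each member left out in turn. In the same test, for 13% of the members the left-out estimate lies within two kcal/mol of the calculated barrier.

And for our molecule? Here the class card's estimate of 69.5 kcal/mol for the barrier in electronic energy above the minimum at the reactant end of the path at ωB97M-V/def2-TZVP//B3LYP-D3(BJ)/def2-SVP in the gas phase, made without this reaction, came out 14.7 kcal/mol too high.

That is an estimate borrowed from relatives, and it stands beside what the calculation on this molecule finds. Where does the product end lie? The path ends at a reaction energy of 29.0 kcal/mol in electronic energy between the minima at the two ends of the path at ωB97M-V/def2-TZVP//B3LYP-D3(BJ)/def2-SVP in the gas phase. The climb to the saddle point of this reaction comes out as a barrier of 54.8 kcal/mol in electronic energy above the minimum at the reactant end of the path at ωB97M-V/def2-TZVP//B3LYP-D3(BJ)/def2-SVP in the gas phase.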